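`CC(C)(C)[N+:7]([BH3-:1])=[C:5](C)C>>CC(C)(C)[N:7]([BH2:1])[CH:5](C)C`

`C[C:5](C)=[N+:7](c1c(F)c(F)c(F)c(F)c1F)[BH3-:1]>>C[CH:5](C)[N:7](c1c(F)c(F)c(F)c(F)c1F)[BH2:1]`

The pair shown is made of two reactions of a single class: from left to right as drawn, a hydride shift from boron to carbon in the Lewis adduct of a borane and an imine each time.

The two reactions differ at a single position: the group on N7 is a tert-butyl group in the tert-butyl member and a pentafluorophenyl group in the pentafluorophenyl member. In the tert-butyl member, N7 is bonded to a carbon that bears three methyl groups; in the pentafluorophenyl member, N7 is bonded to a carbon of a six-membered ring whose other five carbons each bear a fluorine. On the left-hand side of each reaction stands one molecule, an adduct in which N7 carries a formal positive charge and B1 a formal negative charge. B1 is bonded to N7 and bears three hydrogens, H1 among them; N7 is joined by a double bond to C5, which bears two methyl groups. On the right-hand side stands one molecule again, with no formal charge on any atom. The changes as drawn are the same for both members. The H1-C5 bond is new on the right-hand side, and the B1-H1 bond is gone. C5-N7 drops to a single bond. C5 thus carries the former H1 beside its two methyl groups, and B1 bears two hydrogens. On both sides the changed group stands on N7, itself an atom whose bonds change, and next to C5 and B1, the atoms whose bonds to H1 form and break.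

Right-hand side less left-hand side, taken between the reactant and the product, each at its lowest located minimum: that is either member's reaction energy; the structures of reactants and products were optimised once, at B3LYP-D3(BJ)/def2-SVP, and their harmonic frequencies come from that level too; the reaction energies compared come from the single level B3LYP-D3(BJ)/def2-SVP, for the gas phase; lower means more negative or less positive, and a lower member is named only where the two differ by more than 1.0 kcal/mol; in the free energies the temperature is 298.15 K and each molecule is an ideal gas at 1 atm.

In electronic energy the tert-butyl member shows a reaction energy of -30.1 kcal/mol, the pentafluorophenyl member one of -27.0 kcal/mol, so that the tert-butyl member lies 3.1 kcal/mol lower.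

For the reaction energy in free energy the calculation returns -27.7 kcal/mol for the tert-butyl member and -23.7 kcal/mol for the pentafluorophenyl member: a difference of 4.0 kcal/mol, and the tert-butyl member lies lower.

On paper, the pentafluorophenyl member's reaction forwards and the tert-butyl member's backwards add up to an exchange, whose energy is the pentafluorophenyl member's reaction energy less the tert-butyl member's.

As the kind of energy changes, the tert-butyl member's reaction energy shifts by +2.4 kcal/mol, the pentafluorophenyl member's by +3.3 kcal/mol; that takes the difference from +3.1 kcal/mol to +4.0 kcal/mol: a change of 0.9 kcal/mol.

For 115 pairs from 80 reactions of the class, the median shift of a reaction energy is 2.0 kcal/mol in size, the median change of a difference 0.6 kcal/mol; eight in ten differences change by 1.2 kcal/mol or less; ranking is possible in electronic energy for 79 pairs: in free energy the ranking comes out the same in 63, opposite in none, too close to call in 16; that count includes this pair.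

For one more pair from the class, take the difference as it stands in electronic energy and use that value in free energy: eight pairs out of ten stay within 1.2 kcal/mol; in 63 of the 79 ranked pairs the lower member stays the same; single reaction energies are shifted at least twice as much, 2.0 kcal/mol against 0.6 kcal/mol in the median; what is measured is the change of the kind of energy, not the error of the harmonic treatment.

Held against that rule, this pair's difference changes by 0.9 kcal/mol, within the rule's 1.2 kcal/mol; and the tert-butyl member keeps the lower reaction energy from electronic energy to free energy.

How often such an estimate holds was counted on some computed cases of the class; for further cases it may hold less often.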